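`[CH3:1][OH:3].FC(F)[C:4](C1CCC1)=[O:8]>>[CH2:1]=[O:3].FC(F)[C@H:4](C1CCC1)[OH:8]`

`[CH3:1][OH:3].FC(F)[C:4](C1CCCC1)=[O:8]>>[CH2:1]=[O:3].FC(F)[C@@H:4](C1CCCC1)[OH:8]`

Each of the two reactions drawn here, read from left to right, is an uncatalysed transfer of two hydrogens from an alcohol to a carbonyl group.

The cyclobutyl member and the cyclopentyl member share the same alcohol, methanol, with H1 on its carbon C1 and H3 on its oxygen O3. They also share the same core in the second molecule: a ketone with carbonyl carbon C4 and carbonyl oxygen O8, where C4 bears a difluoromethyl group. The bond changes are the same in both members. H1 passes from carbon to carbon: H1-C1 breaks and H1-C4 forms. H3 passes from oxygen to oxygen: O3-H3 breaks and H3-O8 forms. C1-O3 rises to a double bond, and C4-O8 drops to a single bond. The members differ in the remaining substituent of the ketone. The cyclobutyl member carries a ring of four carbons there, the cyclopentyl member a ring of five. This ring is the one group that is changed, and it is bonded directly to C4, an atom that forms a new bond. Both reactions turn methanol into formaldehyde. The second product in each is a secondary alcohol in which C4 holds the former H1, the hydroxyl oxygen O8 with the former H3, the difluoromethyl group and the ring.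

A gap is called only where it is larger than 1.0 kcal/mol; each structure is the one optimised at B3LYP-D3(BJ)/def2-SVP, whatever the level of its energy; both members' barriers are counted from the separated molecules; all barriers here are electronic energies in the gas phase.

The cyclobutyl member comes to a barrier of 24.2 kcal/mol at B3LYP/def2-SVP, the cyclopentyl member to one of 25.6 kcal/mol, a gap of 1.4 kcal/mol with the cyclobutyl member as the lower.

The barriers at B3LYP-D3(BJ)/def2-SVP are 19.3 kcal/mol for the cyclobutyl member and 20.1 kcal/mol for the cyclopentyl member: the two lie 0.8 kcal/mol apart, too close to call.

The cyclobutyl member's barrier moves by -4.9 kcal/mol from B3LYP/def2-SVP to B3LYP-D3(BJ)/def2-SVP, the cyclopentyl member's by -5.5 kcal/mol; with its sign, as the cyclopentyl member's barrier less the cyclobutyl member's, the gap reads +1.4 kcal/mol and then +0.8 kcal/mol: a move of 0.6 kcal/mol.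

Taking the counted pairs of the class together, 250 pairs of 226 reactions, by size, the median move is 5.2 kcal/mol for a barrier and 0.6 kcal/mol for a gap, and eight gaps of ten move by 1.2 kcal/mol or less; counted over the 144 pairs whose gap is called at B3LYP/def2-SVP: the same order at B3LYP-D3(BJ)/def2-SVP in 111, the other order in none, too close to call in 33; the count takes in this pair too.

Turning to a further pair of the class, the gap at B3LYP-D3(BJ)/def2-SVP is estimated as the gap at B3LYP/def2-SVP, plus or minus 1.2 kcal/mol in eight cases of ten; against a gap's 0.6 kcal/mol, a barrier's own median move is 5.2 kcal/mol: twice as much or more; the 1.2 kcal/mol comes from the spread of the gaps' moves and says nothing of the error of either level.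

Worked on this pair: a move of 0.6 kcal/mol, within the allowance of 1.2 kcal/mol; and the order that is called at B3LYP/def2-SVP cannot be called at B3LYP-D3(BJ)/def2-SVP.

How often such an estimate holds was counted on some computed cases of the class; for further cases it may hold less often.

With the geometries unchanged, a better level, ωB97M-V/def2-TZVP, gives barriers of 28.8 kcal/mol for the cyclobutyl member and 29.8 kcal/mol for the cyclopentyl member.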